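Question: for the fragmentation `C[C:3](C)([CH:8]=[O:5])[CH:1](O)[NH2:6]>>C[C:3](C)=[CH:8][OH:5].[H]/[N:6]=[CH:1]\O`, describe how the bond changes are spread along the path, where the transition state lies and how high the barrier is.

Start from the reactant as drawn, `C[C:3](C)([CH:8]=[O:5])[CH:1](O)[NH2:6]`. C3 is a quaternary carbon that carries two methyl groups, the formyl group made of C8 and O5, and the carbon C1. C1 in turn carries a hydroxyl group and the amino nitrogen N6, and H6 is one of the hydrogens on N6. The products are `C[C:3](C)=[CH:8][OH:5]` and `[H]/[N:6]=[CH:1]\O`. Going from one side to the other, O5-H6 forms, N6-H6 breaks and C3-C1 breaks. C1-N6 rises to a double bond, C3-C8 rises to a double bond, and C8-O5 drops to a single bond. The atoms H6, N6, C1, C3, C8 and O5 can be joined into a ring of six, and this is the ring of reacting atoms at the transition state.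

A forecaster who saw only the structures reasoned as follows. The forecaster thought that the nitrogen lone pair would grow into the new double bond as C1 lets go of C3. It reasoned that the hydroxyl group on C1 would steady the departing fragment. The forecaster judged the formyl oxygen to be a reluctant acceptor for H6, and it thought that turning the aldehyde into the enol would cost energy. The forecaster therefore expected a demanding barrier for a fragmentation that must break a carbon-carbon bond in such a ring. The light hydrogen should run ahead of the heavy atoms, the forecaster argued, so that O5-H6 would change before C3-C1. The forecaster assumed a step that leans toward costing energy, and it expected a late transition state for that reason. The forecaster pictured a single saddle with no intermediate, so the path should run in one stage.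

Now the path itself, from the reactant end onward. Two conventions come in front: bond orders are Wiberg bond orders in the IAO basis, and barriers are counted from the minimum at the reactant end of the path; unless something else is named they are given in electronic energy, in the gas phase, at B3LYP-D3(BJ)/def2-SVP.

The place to look on the way up is the carbon-carbon bond set against the two bonds to H6. In the calculation, 26% into the stretch of the path in which the bonds change, the electronic energy at B3LYP-D3(BJ)/def2-SVP in the gas phase stands at 22.4 kcal/mol above the minimum at the reactant end of the path; O5-H6 is 2.00 Å long (bond order 0.04), N6-H6 is 1.02 Å long (0.87), C3-C1 is 1.97 Å long (0.63).

What to look at next is where H6 stands between N6 and O5 near the top of the profile. There, 76% into that stretch the energy stands at 31.6 kcal/mol; O5-H6 is 1.38 Å long (bond order 0.28), N6-H6 is 1.15 Å long (0.60), C3-C1 is 2.55 Å long (0.19). As to the location of the saddle point, the transition state lies at 74% of the stretch of the path in which the bonds change.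

Do the bonds change one after the other? C3-C1 is half changed at 46% of that stretch, whereas O5-H6 is half changed at 79% of that stretch. On the sequence: the blind forecast that O5-H6 would change before C3-C1 along the path does not hold: along the path O5-H6 lags behind C3-C1. The forecast that the path would run in one stage holds: the path runs in one stage. Regarding the position of the saddle point, the forecast that the transition state would be late does not hold: judged by how far the bond changes have come, the transition state is central.

How high is the climb? The path's own profile yields a barrier in electronic energy above the minimum at the reactant end of the path at B3LYP-D3(BJ)/def2-SVP in the gas phase that comes to 31.6 kcal/mol. A single-point energy on the same geometries returns a barrier in electronic energy above the minimum at the reactant end of the path at ωB97M-V/def2-TZVP//B3LYP-D3(BJ)/def2-SVP in the gas phase that comes to 41.1 kcal/mol. For the height, the blind forecast of 38.0 kcal/mol for the barrier in electronic energy above the minimum at the reactant end of the path at B3LYP-D3(BJ)/def2-SVP in the gas phase was 6.4 kcal/mol too high.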